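Let us start at the reactant end, with `C[CH-:1]/[NH+:8]=[N:2]\[C:7](N)(N)[C:4]#N` on the board and every bond still as drawn. C1 is a carbon with a formal negative charge; it bears a methyl group and is bonded to N8. N8 has a formal positive charge and one hydrogen, and it is drawn with a double bond to N2. N2 is singly bonded to C7, and C7 carries two amino groups and the cyano group, whose carbon is C4. So the chain runs C1, N8, N2, C7, and C4 hangs on the end of it.

Now the product, `C[CH:1]([C:4]#N)[NH:8][N:2]=[C:7](N)N`. The cyano group sits on C1, and C7 has kept only its two amino groups. We read the changes off the two drawings. C1-C4 forms. C7-C4 breaks. C7-N2 rises to a double bond, and N8-N2 drops to a single bond. N8 is neutral in the product, and so is C1. The cyano carbon is handed from one end of the chain to the other, within one molecule.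

What do we want to know? Where does C4 stand between its two partners as we move along the path? Where on the path does the energy reach its top, and how high is that top? And do the making and the breaking go together, or one after the other?

We need conventions on the board, and then we walk. For the energies, the level is B3LYP-D3(BJ)/def2-SVP in the gas phase and the energies are given in electronic energy, unless something else is named; a barrier is counted from the minimum at the reactant end of the path. For the bonding, charges are IAO charges and bond orders are Wiberg bond orders in the IAO basis.

We look at the two distances from C4, the one to C1 and the one to C7, near the start of the stretch. In the calculation, 4% into the stretch of the path in which the bonds change, the electronic energy at B3LYP-D3(BJ)/def2-SVP in the gas phase stands at 9.2 kcal/mol above the minimum at the reactant end of the path; C1-C4 is 2.39 Å long (bond order 0.09), C7-C4 is 1.55 Å long (0.89).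

Next we ask for the top of the profile. For the path itself we write down a barrier in electronic energy above the minimum at the reactant end of the path at B3LYP-D3(BJ)/def2-SVP in the gas phase that comes to 16.8 kcal/mol. Beside it we write the second value, on the same geometries: a barrier in electronic energy above the minimum at the reactant end of the path at ωB97M-V/def2-TZVP//B3LYP-D3(BJ)/def2-SVP in the gas phase that comes to 19.7 kcal/mol. As for its place, the transition state lies at 41% of the stretch of the path in which the bonds change.

Now we go past the top and look at the same two distances again, keeping an eye on which partner holds C4 there. The computed path says that 74% into the stretch of the path in which the bonds change, the electronic energy at B3LYP-D3(BJ)/def2-SVP in the gas phase stands at 7.9 kcal/mol above the minimum at the reactant end of the path; C1-C4 is 1.59 Å long (bond order 0.87), C7-C4 is 2.00 Å long (0.29).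

That leaves the question of sequence for the two bonds at C4. Each has a point where its change is at the middle. For the new bond, C1-C4 is half changed at 43% of the stretch of the path in which the bonds change. For the old one, C7-C4 is half changed at 62% of that stretch. On the order itself, along the path C7-C4 lags behind C1-C4.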